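On the ring of `COC(=O)[c:3]1[n:9][n:4][cH:8][n:7][n:11]1` the methyl ester group stands on C3 and a hydrogen on C8, while in `CS[C:5]#[CH:10]` a methylthio group stands on C5 and a hydrogen on C10. The product side holds one molecule, `COC(=O)[C@@:3]12[N:9]=[N:4][C@@H:8]([N:7]=[N:11]1)[CH:10]=[C:5]2SC`. The step drawn here, read from left to right, is a Diels-Alder reaction of an azine with an alkyne.

What are these molecules? The azine is a six-membered ring of C3, N9, N4, C8, N7 and N11, with its two carbons opposite each other. The alkyne has its triple bond between C5 and C10, and C10 is the chain end. The product is bicyclic: C3 and C8 are its bridgeheads, and three two-atom bridges link them, namely N9-N4, N11-N7 and C5-C10.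

Which bonds are new? C3-C5 and C8-C10 form, each from a ring carbon of the azine to a carbon of the alkyne. They pair the ester-bearing C3 with the sulfur-bearing C5, and C8 with C10, the two carbons that carry hydrogen.

Which bonds are gone? No pair of atoms joined on the reactant side comes apart on the product side. The drawn bond orders change: C3-N9, C3-N11, N4-C8 and N7-C8 drop to single bonds, N9-N4 and N11-N7 rise to double bonds, and C5-C10, triple in the alkyne, is a double bond in the product.

A reaction energy is the difference between the separate, relaxed molecules of the two sides; both levels are run on one set of geometries, from B3LYP-D3(BJ)/def2-SVP; electronic energies in the gas phase are used throughout.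

At B3LYP/def2-SVP this step's reaction energy is -33.4 kcal/mol; at B3LYP-D3(BJ)/def2-SVP it is -44.0 kcal/mol: the reaction energy shifts by -10.6 kcal/mol.

Over 182 counted steps of this class, the same change of level shifts the reaction energy by -8.8 kcal/mol in the median, by -11.0 kcal/mol to -6.9 kcal/mol in eight of ten; this step, one of those counted, lies inside that span.

For a further step of this class, the estimate of the reaction energy at B3LYP-D3(BJ)/def2-SVP is the value at B3LYP/def2-SVP less 8.8 kcal/mol, usually to within 2.2 kcal/mol, that span's farthest reach from its median; what the margin covers is the shift's spread among the counted steps, not the error of either level.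

This step by the rule: -33.4 kcal/mol less 8.8 kcal/mol comes to -42.2 kcal/mol; the value computed at B3LYP-D3(BJ)/def2-SVP is -44.0 kcal/mol, 1.8 kcal/mol away, inside the margin; taken over unchanged, the value at B3LYP/def2-SVP would lie 10.6 kcal/mol from the one at B3LYP-D3(BJ)/def2-SVP.

How often such an estimate holds was counted on some computed cases of the class; for further cases it may hold less often.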